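Reading `N[C@@H:3]([CH2:5]O)[CH:4]1O[O:2]1>>N[C@@H:3]1[O:2]O[C@H:4]1[CH2:5]O`, the bonds to make are C4-C5 and C3-O2, the bonds to break C3-C5 and C4-O2. The steps classed with this one are steps that start from one molecule, taken from two public data sets and computed anew; they share one pattern of bonds with it: a carbon-carbon bond forms, a carbon-oxygen bond forms, a carbon-carbon bond breaks and a carbon-oxygen bond breaks. The sorting looks at the changing bonds and at which of them share an atom, at nothing beyond in the molecule; the members hold up to 10 non-hydrogen atoms.

The reactant is a neutral molecule, no formal charges anywhere, built on two carbons, C3 and C4, joined by a single bond. C3 bears the amino group, one hydrogen and C5, and it is drawn as a stereocentre. C5 is a methylene carbon carrying a hydroxyl group. C4 bears one hydrogen and belongs to a three-membered ring made of C4, O2 and a second oxygen with no label, the two oxygens being bonded to each other.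

In the step, C4-C5 forms while C3-C5 breaks, and C3-O2 forms while C4-O2 breaks. The reacting atoms C3, C4, C5 and O2 form a ring of four atoms at the saddle point.

The product has a new four-membered ring made of C3, O2, the unlabelled oxygen and C4, and the three-membered ring is gone. C3 now bears the amino group, one hydrogen and O2. C4 now bears one hydrogen, the unlabelled oxygen and C5 with its hydroxyl group, and both C3 and C4 are drawn as stereocentres.

The two barriers are taken from the minimum at the reactant end of the path; one level serves throughout, B3LYP-D3(BJ)/def2-SVP, for geometries and harmonic frequencies too; free energies are for an ideal gas at 1 atm, 298.15 K; in this class one molecule passes through the saddle point. The Gibbs free energy of activation is the electronic barrier plus the changes in zero-point energy and thermal enthalpy, plus the entropy term, which is minus the temperature times the change in entropy. This step's barrier goes from 65.0 kcal/mol in electronic energy to 62.1 kcal/mol in free energy: by -2.9 kcal/mol. By itself the entropy term is -0.3 kcal/mol: on one molecule's way to the saddle point, translation and nearly all rotation stay as they were. Among 92 steps of this class the correction runs from -6.5 kcal/mol to -2.4 kcal/mol in four cases of five, with -4.9 kcal/mol as its median; the step told here lies inside that range. The rule to carry over: electronic barrier less 4.9 kcal/mol gives the barrier in free energy, within 2.5 kcal/mol for at least four in five counted steps. The rule's answer for this step is 60.1 kcal/mol, the calculated barrier 62.1 kcal/mol; they part by 2.0 kcal/mol: inside the margin.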